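Which bonds are new and which are gone in this step, and between which named atoms? In `Fc1c(F)c(F)c(C[S@H+:2][SiH2-:7])c(F)c1F>>Fc1c(F)c(F)c(C[S:2][SiH3:7])c(F)c1F`, S2 on the left carries H2, Si7 and a methylene group, and that methylene group joins S2 to a pentafluorophenyl ring. The step drawn here, read from left to right, is a shift of a hydrogen from sulfur to silicon in the Lewis adduct of a silylene with a single thiol molecule, the second half of the insertion into the S-H bond, computed in the gas phase. The left-hand molecule, `Fc1c(F)c(F)c(C[SH+:2][SiH2-:7])c(F)c1F`, bears a formal plus charge on S2 and a formal minus charge on Si7, and its net charge is zero. Si7 there has three partners: S2 and two hydrogens. The ring is a six-membered carbon ring; five of its carbons bear fluorine, and the sixth bears the methylene group, with a fluorine-bearing carbon on each side of it. The right-hand molecule, `Fc1c(F)c(F)c(C[S:2][SiH3:7])c(F)c1F`, carries no formal charge on any atom. S2 there has two partners, the methylene carbon and Si7, while Si7 has four: S2, the former H2 and the two other hydrogens. H2 passes from S2 to Si7, which is the direct neighbour of S2 on the left. Si7-H2 is the new bond on the product side, and S2-H2 is the bond that is gone.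

The two levels differ in how the energy is computed, not in the structures: the geometries are those of B3LYP-D3(BJ)/def2-SVP; all energies are electronic energies in the gas phase; reaction energies are differences between the reactant and the product, each at its lowest located minimum. From B3LYP-D3(BJ)/def2-SVP to ωB97M-V/def2-TZVP this step's reaction energy goes from -43.7 kcal/mol to -45.4 kcal/mol; that is a shift of -1.7 kcal/mol. Within the class, over 141 counted steps, the median shift is -1.7 kcal/mol and eight of ten fall between -2.5 kcal/mol and -0.9 kcal/mol; this step, one of those counted, lies inside that span. For a further step in this class, take 1.7 kcal/mol off its reaction energy at B3LYP-D3(BJ)/def2-SVP to estimate the one at ωB97M-V/def2-TZVP; 0.8 kcal/mol is the margin (how far that span reaches from its median); such a margin covers the move from one level to the other and says nothing of the error left at the second. On this step -43.7 kcal/mol less 1.7 kcal/mol gives -45.4 kcal/mol, which is the value computed at ωB97M-V/def2-TZVP to the tenth; if the 1.7 kcal/mol is left out, the gap comes to 1.7 kcal/mol.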